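Start at the reacting atoms of `[Cl:7][C:4][Cl:1].C[C:5]#[C:6]C1OCCO1>>C[C:5]1=[C:6](C2OCCO2)[C@:4]1([Cl:7])[Cl:1]` and read what each one carries. C4 is the carbon of `[Cl:7][C:4][Cl:1]`: it holds Cl7 and Cl1 and nothing else, so in the drawing it has two bonds in all and no hydrogen. C5 and C6 are the two carbons of the triple bond in `C[C:5]#[C:6]C1OCCO1`. C5 carries a methyl group. C6 carries a cyclic acetal, joined through its acetal carbon. That acetal is a five-membered ring of three carbons and two oxygens. The ring carbon that joins the alkyne stands between the two oxygens and holds one hydrogen. So the two ends of the triple bond bear different groups: a methyl group on one, and on the other a carbon with two oxygens on it. No atom in the drawing carries a formal charge.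

The step drawn here, read from left to right, is an addition of a singlet carbene to an alkyne (a cyclopropene forms).

The product is `C[C:5]1=[C:6](C2OCCO2)[C:4]1([Cl:7])[Cl:1]`. Follow the atoms across the arrow. Two bonds form, C4-C5 and C4-C6, and both start from the one carbon, C4. That carbon ends up with four bonds: to Cl7, to Cl1, to C5 and to C6. C5-C6, a triple bond in the alkyne, drops to a double bond. Nothing breaks as drawn. Both chlorines stay on C4, drawn with single bonds on each side of the arrow. The product holds a three-membered ring with one double bond in it. C5 keeps its methyl group and C6 keeps its acetal, so each of these groups now stands on a carbon of that double bond. C4 stands next to both of them, as the ring carbon with the two chlorines. The acetal ring and the methyl group are drawn alike on both sides of the arrow. All the drawn change stays among C4, C5 and C6. A path leads from the two partners over a saddle point to this product, and the question for a chemist reading it is where along that path the saddle point stands.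

A bond's progress is the share made of its change in Wiberg bond order from end to end of the path; the energies, electronic, in the gas phase, at B3LYP-D3(BJ)/def2-SVP, count from the complex of the two partners. This step's barrier is 1.6 kcal/mol and its reaction energy -67.7 kcal/mol. At the saddle point C4-C5 measures 2.20 Å (bond order 0.25) and C4-C6 measures 2.58 Å (bond order 0.22). 20%: so far, on the mean, the two forming bonds have come at the saddle point; over 45 steps of the class, computed alike, the median is 26%, and the middle eight tenths run from 18% to 31%: this step lies inside that span. Cut in two at their median reaction energy, -66.8 kcal/mol, these steps part so: the more downhill half has its saddle points at a median of 26%, the other half at 24%: in this class the two halves do not part clearly; this step is of the more downhill half. From class to class: of the 87 classes computed alike, the third whose median reaction energies are the most downhill (-107.9 kcal/mol to -31.5 kcal/mol) has its classes' saddle points at a median of 27%, the middle third 39%, the third at the uphill end (-9.5 kcal/mol to +39.7 kcal/mol) 51%; this step's class, at -66.8 kcal/mol, is of the first third; for related steps textbooks know this direction, the more downhill the earlier the saddle point, as the Hammond postulate.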